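Begin at the reactant end of the path, before any bond has started to change, with the whole reaction in front of you: `[cH:8]1[cH:10][n:7][n:3][cH:4][n:5]1.CC(C)C(=O)[CH:1]=[CH2:6]>>CC(C)C(=O)[C@@H:1]1[C@H:10]2[CH:8]=[N:5][C@H:4]([N:3]=[N:7]2)[CH2:6]1`. The step drawn here, read from left to right, is a Diels-Alder reaction of an azine with an alkene.

What are the two molecules? The azine is a triazine, a six-membered ring of three carbons and three nitrogens. Walk round it by the labels and you meet C8, C10, N7, N3, C4 and N5, and then C8 again. N7 and N3 are neighbours, N5 stands between C4 and C8, and each of the three ring carbons carries one hydrogen. The alkene is a vinyl ketone. Its two alkene carbons are C1 and C6. C6 is a methylene end, while C1 carries one hydrogen and the carbonyl group, and the carbonyl carbon bears an isopropyl group on its other side.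

Which atoms react? In the ring, look at C4 and C10: two ring atoms separate them on each side. C4 has a nitrogen on both sides, N3 and N5. C10 has N7 on one side and C8 on the other. Now match the ends of the alkene to them. As drawn, C1, the carbon with the carbonyl group next to it, goes to C10, and the methylene end C6 goes to C4.

What changes, bond by bond? Two bonds form, C10-C1 and C4-C6. C1-C6 drops to a single bond. Inside the ring, N7-N3 rises to a double bond, and so does C8-N5. The other four ring bonds, C10-N7, N3-C4, C8-C10 and C4-N5, each drop to a single bond.

What do you have at the product end? You have a bicyclic molecule with C4 and C10 as its bridgeheads, each still carrying its hydrogen. Three bridges of two atoms join them: C1 and C6, then N3 and N7, then N5 and C8. The isopropyl ketone group stays on C1, now a ring carbon with C10 and C6 as its ring neighbours.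

Counted from the complex of the two partners, the energies are electronic, at B3LYP-D3(BJ)/def2-SVP in the gas phase; how far a bond has come is measured by the share made of its change in Wiberg bond order from end to end of the path. The step has a barrier of 21.2 kcal/mol and a reaction energy of -5.4 kcal/mol. At the saddle point C10-C1 measures 2.19 Å (bond order 0.36) and C4-C6 measures 2.04 Å (bond order 0.45). 43%: so far, on the mean, the two forming bonds have come at the saddle point; over 210 steps of the class, computed alike, the median is 42%, and the middle eight tenths run from 39% to 44%: this step lies at the upper edge of that span, within a point of its end. Halved at the median of their reaction energies, -7.0 kcal/mol, these steps show a median of 41% at the saddle points of the more downhill half and of 43% in the other half: in this class the bonds have come less far at the saddle points of the more downhill steps; this step is of the less downhill half. Beside two other classes computed alike, from the most downhill on, each with its median reaction energy and the median of how far the bonds have come at its saddle points: a 1,3-dipolar cycloaddition of an azomethine ylide to an alkene, 258 steps: -43.0 kcal/mol, 27%; a hetero-Diels-Alder reaction of a heterodiene with an alkene, 165 steps: -29.0 kcal/mol, 35%; this step's class, 210 steps: -7.0 kcal/mol, 42%. Within 3 points of the median of this step's class: there lie eight of ten or more of its steps, and so much a next step of the class has to allow for; less far the more downhill that next step is. For steps of this kind the more reliable ωB97M-V/def2-TZVP puts the reaction energy about 6 kcal/mol lower than B3LYP-D3(BJ)/def2-SVP does, which would make it about -11 kcal/mol for this step. At ωB97M-V/def2-TZVP the median reaction energy for this step's class would be about -13 kcal/mol in place of -7.0 kcal/mol. At ωB97M-V/def2-TZVP the median reaction energy for the 1,3-dipolar cycloaddition of an azomethine ylide to an alkene would be about -52 kcal/mol in place of -43.0 kcal/mol.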